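Which bonds change in the step `CC(C)O[C:4]1=[CH:5][C@H:2]([SiH3:7])[CH:8]=[CH:9]1>>CC(C)O[C:4]1=[CH:9][C@@H:8]([SiH3:7])[CH:2]=[CH:5]1`, and what barrier does the calculation give for it? A silyl group, a silicon atom with three hydrogens, sits on C2, a ring carbon that also bears one hydrogen. C2 is joined by single bonds to its two ring neighbours, C5 and C8, and each of these bears one hydrogen. An isopropoxy group sits on C4 through its oxygen, and C4 is bonded to C5 and C9 in the five-membered ring of the reactant. As drawn, from left to right, this step is a [1,5]-sigmatropic shift of a silyl group around a cyclopentadiene ring.

The reactant is a cyclopentadiene with its ring double bonds at C4-C5 and C8-C9, and C2 is its one ring carbon with four single bonds. Silicon Si7 keeps its three hydrogens and changes its ring carbon from C2 to the neighbouring C8: Si7-C2 breaks and Si7-C8 forms in the same step. The ring keeps all five of its atoms. C4-C5 drops to a single bond, C8-C9 drops to a single bond, C2-C5 rises to a double bond and C9-C4 rises to a double bond. The isopropoxy group stays on C4 throughout. In the product, C8 bears the silyl group and one hydrogen, C2 bears one hydrogen alone, and the ring double bonds are the new C2-C5 and C9-C4. One ring carbon lies between C4 and the silyl-bearing carbon on each side of the arrow: C5 in the reactant, C9 in the product. The two drawings have the same constitution and differ in the sense of the stereocentre, so the product is drawn as the mirror image of the reactant.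

Both barriers are electronic energies in the gas phase, counted from the reactant at its lowest located minimum, on geometries from B3LYP-D3(BJ)/def2-SVP. This step's barrier is 16.8 kcal/mol at B3LYP/def2-SVP and 16.4 kcal/mol at B3LYP-D3(BJ)/def2-SVP: it moves by -0.4 kcal/mol. In its class, 212 steps computed alike, the same change comes to -0.4 kcal/mol in the median and to between -1.1 kcal/mol and +0.4 kcal/mol in eight of ten: this step lies inside that span. Between B3LYP/def2-SVP and B3LYP-D3(BJ)/def2-SVP the class's median move is small, -0.4 kcal/mol: on a next step of this class computed alike it is the allowance that counts: 0.8 kcal/mol around the barrier at B3LYP/def2-SVP with the median added, as in eight of ten or more of these steps. Tried on this step: 16.4 kcal/mol expected, 16.4 kcal/mol found at B3LYP-D3(BJ)/def2-SVP: off by 0.0 kcal/mol, inside the allowance.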